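In the step `C(C)(CNc1cc(c(nn1)-c1ccccc1O)C)(C)[N:6](CC)CC.[CH3:8][Cl:4]>>c1ccc(-c2c(C)cc(NCC([N+:6](CC)([CH3:8])CC)(C)C)nn2)c(O)c1.[Cl-:4]`, the nitrogen N6 of the substrate carries two ethyl groups and a carbon that itself bears two methyl groups and a methylene group. That methylene group is joined through a secondary amine nitrogen to a six-membered ring with two adjacent nitrogen atoms, a methyl group and a phenyl ring bearing a hydroxyl group. In the chloromethane, C8 carries three hydrogens and Cl4. Between the two sides N6-C8 forms and C8-Cl4 breaks; the product has a positively charged N6 with four carbon substituents, beside a chloride ion. The change drawn is an SN2 attack on an alkyl halide by a tertiary amine.

How high is the barrier of this step? Does one number describe it, and in which kind of energy? For the figures that come next, the scale is gas-phase electronic energy, from the isolated molecules, if nothing else is said. The origin of both geometries and energies is OrbMol v2 (a neural network potential). The calculation gives the step a 29.3 kcal/mol barrier, in electronic energy, above the separated molecules. The barrier rests on a single starting conformer.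

Free energy comes next, with the low modes treated after Grimme. In that treatment each vibration's entropy lies between that of a harmonic oscillator and that of a free rotor, the softer the vibration the closer to the rotor, while zero-point energy and enthalpy stay harmonic. Here the calculation arrives at a 44.0 kcal/mol barrier, in free energy (Grimme's treatment of low modes, at 298 K and 1 atm), above the separate molecules. The barrier from the separated molecules climbs by 14.7 kcal/mol when free energy takes the place of electronic energy.

The substrate and the chloromethane are two partners: from where is the barrier counted? The electronic barrier is 5.5 kcal/mol higher from the complex of the two partners than from the separated molecules. This gives a 34.8 kcal/mol barrier, in electronic energy, above the two partners' complex. In free energy, the same zero gives a 38.0 kcal/mol barrier, in free energy, above the two partners' complex. The potential aims to copy ωB97M-V/def2-TZVPD.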